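I start with what is drawn: `N#CC/[CH:9]=[CH:8]/[CH2:2][B:3]1OCCO1>>N#CC[C@H:9]([CH:8]=[CH2:2])[B:3]1OCCO1`. On the left, B3 carries two ring oxygens and hangs on C2. C2 is a methylene end, joined to C8. C8 is double-bonded to C9. C9 carries the cyanomethyl group. On the right, B3 sits on C9, next to that same cyanomethyl group, and C2 is the terminal carbon of a vinyl unit.

So I write down the changes. B3-C9 forms. B3-C2 breaks. C8-C9 drops to a single bond. C2-C8 rises to a double bond.

The step drawn here, read from left to right, is a 1,3-borotropic shift of an allylboron compound.

From the structures alone, one would expect the empty p orbital on boron to bridge both ends of the allyl unit. The forecaster reasoned that the two bonds to boron are of one type and trade roles through that orbital. It concluded that neither bond would lead. It expected one transition state and no intermediate, so the path would run in a single stage. The forecaster judged the product less stable than the reactant, given its terminal alkene and its boron on a secondary carbon. It concluded that the transition state would be late. The forecaster argued that the oxygen lone pairs would make boron a weak acceptor. It reasoned that a weak acceptor and an uphill reaction would together set the height of the barrier.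

Now I need my conventions. I fix them here: energies are given in electronic energy at B3LYP-D3(BJ)/def2-SVP in the gas phase, unless something else is named, and a barrier is counted from the minimum at the reactant end of the path. The charges are IAO charges and the bond orders are of Wiberg's kind, in the IAO basis.

I go to the path and watch B3 between C2 and C9: 49% into the stretch of the path in which the bonds change, the electronic energy at B3LYP-D3(BJ)/def2-SVP in the gas phase stands at 41.5 kcal/mol above the minimum at the reactant end of the path; B3-C9 is 1.87 Å long (bond order 0.46), B3-C2 is 1.86 Å long (0.51).

Where does the transition state lie? The transition state lies at 52% of the stretch of the path in which the bonds change. The state of the bond changes there comes next. The blind forecast that the transition state would be late does not hold: judged by how far the bond changes have come at the transition state, 53% on average (under 40% early, over 60% late), the transition state is central; the per cent of the stretch says where it lies on the way, which is another measure.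

I compare the two bonds to boron at that point. B3-C2 and B3-C9 are about equally far along at the transition state. The blind forecast that the two bonds would change together along the path is left without a verdict here.

How high is the climb? I take the second level of theory first, with a barrier in electronic energy above the minimum at the reactant end of the path at ωB97M-V/def2-TZVP//B3LYP-D3(BJ)/def2-SVP in the gas phase that comes to 41.1 kcal/mol. The path's own figure is a barrier in electronic energy above the minimum at the reactant end of the path at B3LYP-D3(BJ)/def2-SVP in the gas phase that comes to 41.7 kcal/mol. The blind forecast of 36.0 kcal/mol for the barrier in electronic energy above the minimum at the reactant end of the path at B3LYP-D3(BJ)/def2-SVP in the gas phase came out 5.7 kcal/mol too low.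

How many stages does the path have? The blind forecast that the path would run in one stage holds: the path has a single stage.

I stay with B3, C9 and C2 for one more look: 99% into the stretch of the path in which the bonds change, the electronic energy at B3LYP-D3(BJ)/def2-SVP in the gas phase stands at 21.4 kcal/mol above the minimum at the reactant end of the path; B3-C9 is 1.56 Å long (bond order 0.88), B3-C2 is 2.52 Å long (0.08).

The point at 99% of that stretch is not the path's end: its energy stands 19.9 kcal/mol above the minimum at the product end of the path. The step has a 1.5 kcal/mol reaction energy in electronic energy between the minima at the two ends of the path at B3LYP-D3(BJ)/def2-SVP in the gas phase.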